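Which bonds have to be made and broken in `O=c1o[cH:9][cH:7][cH:3][cH:8]1.COC(=O)[C:6](OC(C)=O)=[CH2:5]>>COC(=O)[C@@:6]1(OC(C)=O)[C@@H:9]2OC(=O)[C@@H:8]([CH:3]=[CH:7]2)[CH2:5]1`, and between which labelled atoms?

The step drawn here, read from left to right, is a Diels-Alder reaction of a 2-pyrone with an alkene.

Two bonds have to be made: C8-C5 and C9-C6. Neither of them exists on the left. No bond is drawn as breaking outright; what disappears is double-bond links. C5-C6 drops to a single bond. Within the ring, C8-C3 drops to a single bond, C7-C9 drops to a single bond, and C3-C7 rises to a double bond.

Now the molecules behind those labels. One partner on the left is the pyrone, a six-membered ring of five carbons and one oxygen, with a carbonyl group on a ring carbon next to the ring oxygen. Going round from that oxygen, the ring runs through C9, C7, C3 and C8, each carrying one hydrogen, and C8 is bonded to the carbonyl carbon. The other partner is the alkene, with a methylene end, C5, double-bonded to C6. C6 carries a methyl ester group, attached through its carbonyl carbon, and an acetate group, attached through oxygen.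

On the right stands a single molecule, a bridged bicycle with C8 and C9 as its bridgeheads. Three bridges of two atoms join them: C3 and C7; the carbonyl carbon and the ring oxygen; C5 and C6. The new bond C9-C6 links two carbons that each carry oxygen. C5 is now a methylene group between C6 and C8. C6 carries no hydrogen: its four bonds go to C5, C9, the ester carbon and the acetate oxygen.

The comparison is of electronic energies in the gas phase; the geometries come from B3LYP-D3(BJ)/def2-SVP and stay the same at both levels; each reaction energy is taken between the separate, relaxed molecules of the two sides.

From M06-2X/def2-TZVP to ωB97M-V/def2-TZVP this step's reaction energy goes from -27.0 kcal/mol to -31.4 kcal/mol, a shift of -4.4 kcal/mol.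

Among the 317 steps counted for this class, the shift has a median of -4.1 kcal/mol, eight of ten from -4.7 kcal/mol to -3.5 kcal/mol; this step, one of those counted, lies inside that span.

For a further step in this class, its reaction energy at M06-2X/def2-TZVP less 4.1 kcal/mol stands for the one at ωB97M-V/def2-TZVP, with a margin of 0.6 kcal/mol, that span's farthest reach from its median; the margin is on the shift between the two levels alone, not on how accurate either level is.

Worked on this step, -27.0 kcal/mol less 4.1 kcal/mol makes -31.1 kcal/mol, where ωB97M-V/def2-TZVP gives -31.4 kcal/mol; the difference, 0.3 kcal/mol, is inside the margin.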